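The first drawing holds two molecules, dihydrogen `[H][H]` and `NNN=C=O`. With labels they are `[H][H]` and `NN[N:7]=[C:2]=[O:4]`. What can be read off them alone? Ha and Hb are bonded to each other and to nothing else. In the chain molecule three nitrogens stand in a row: an amino nitrogen, a middle nitrogen, and N7. N7 is double-bonded to C2, and C2 is double-bonded to O4. C2 has two neighbours, N7 and O4, and O4 has C2 alone. Which bonds does the opening step touch? In step 1 C2-Hb and O4-Ha form and Ha-Hb breaks.

What molecule does that give? The product side is one molecule, `NN/N=C/O`, with labels `NN/[N:7]=[CH:2]/[OH:4]`. Set beside the reactants, it can be read atom by atom. C2 bears Hb. O4 bears Ha: a hydroxyl group. C2-O4, drawn double in the reactant, drops to a single bond. The carbon-nitrogen double bond at N7 stands in both drawings, and the slashes fix the arrangement of the groups about it. In the product Ha and Hb are no longer bonded.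

A drawing tells which bonds change, and it is silent on the cost. What must be known before an energy means anything?

What is given here are electronic energies, without zero-point or thermal corrections, at B3LYP-D3/TZVP in the gas phase, and a barrier counts from the side before its step, each molecule optimised on its own. From the RGD1 data set come the energies, at B3LYP-D3/TZVP; from us the bond orders and charges, at B3LYP-D3(BJ)/def2-SVP on its geometries; the set tied each saddle point to its reaction by a trained classifier and reports no path followed from any of them at a DFT level.

How high, then, is the saddle point of this addition? The calculation finds a barrier of 64.1 kcal/mol for step 1. And does the product side lie above or below the reactants? The computed answer is a reaction energy of -16.2 kcal/mol for step 1. For the way back there is a reverse barrier of 80.2 kcal/mol for step 1.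

How are the atoms arranged where two bonds form and one breaks? At the saddle point the reacting atoms form a ring of four atoms: C2, O4, Ha and Hb. Its optimised geometry has C2-Hb at 1.38 Å and O4-Ha at 1.36 Å and Ha-Hb at 1.02 Å at the saddle point of step 1. Distances alone leave a sceptic unsatisfied. How much bonding does each contact hold? On the measure used: the charges are IAO charges and the bond orders are of Wiberg's kind, in the IAO basis, at B3LYP-D3(BJ)/def2-SVP on the data set's geometries. By that measure the picture shows C2-Hb with a bond order of 0.40 at the saddle point of step 1, O4-Ha with a bond order of 0.23 and Ha-Hb with a bond order of 0.28. What of the bond drawn double between carbon and oxygen in the reactant? There the ring has C2-O4 with a bond order of 1.37 at the saddle point of step 1.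

The product of the first step is the reactant of the second step. What is a label worth once it is carried from one entry into the next?

An atom keeps its label through the whole chain. Among like atoms of a molecule, which one carries a label on is our convention, no finding.

Now the second step, with one molecule on each side. Its reactant is `NN/[N:7]=[CH:2]/[OH:4]`, in which C2 bears Hb and N7 has no hydrogen of its own. Which bonds change this time? In step 2 N7-Hb forms and C2-Hb breaks.

What does that leave? The product is `[H]/[O+]=[C-]\NNN`, with labels `NN[NH:7]/[C-:2]=[O+:4]\[H]`. N7 bears Hb and is drawn with a single bond to C2. C2 has two neighbours, N7 and O4, and is drawn with a negative formal charge. O4 bears Ha, is drawn with a double bond to C2, and has a positive formal charge. The two formal charges cancel, and the row of three nitrogens is unchanged in its bonding to one another.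

How high is this saddle point above its own reactant? The computed value is a barrier of 74.7 kcal/mol for step 2. Where does the product stand against that reactant? Here the answer is a reaction energy of 22.2 kcal/mol for step 2. The way back has a reverse barrier of 52.5 kcal/mol for step 2.

Where is Hb in the picture at the saddle point? The optimised geometry has N7-Hb at 1.31 Å and C2-Hb at 1.30 Å at the saddle point of step 2. And how is its bonding shared out between carbon and nitrogen? The bond orders show N7-Hb with a bond order of 0.41 and C2-Hb with a bond order of 0.48.

The last side is reached, and the labels allow one statement on the whole.

From the first structure to the last, by the labels: O4-Ha and N7-Hb are there at the end and were not at the start; Ha-Hb was there at the start and is not at the end; C2-Hb forms and breaks again on the way.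

What do two entries laid end to end amount to?

Each step is an entry of its own in the data set; we have joined them: one entry's product is the next entry's reactant, and its energies in the two entries agree within 0.05 kcal/mol. Whether a molecule would take this road, the numbers do not say.

The sides can be set on one scale. That gives the product of step 1 lying 16.2 kcal/mol below the starting molecules. On the barriers: the largest barrier, 74.7 kcal/mol, is step 2's, and no rise to a later saddle point is larger: judged by electronic energy, step 2 is the slowest step of this chain. The slowest step of this chain is not its highest point: step 2 has the largest barrier, and the highest point is the saddle point of step 1. On the last side: the end of this chain lies 6.0 kcal/mol above the starting molecules. On the top: no point of this chain lies higher than the saddle point of step 1, 64.1 kcal/mol above the starting molecules. On the rise: the largest rise of this chain, 74.7 kcal/mol, runs from the product of step 1 to the saddle point of step 2. For the second step's saddle point: the product of step 1 lies 16.2 kcal/mol below the starting molecules; step 2's barrier is 74.7 kcal/mol; so its saddle point lies 58.5 kcal/mol above the starting molecules.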